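Two paths start from the same two molecules, and they differ only in which atom bonds to which. What can be known before any energy is named? Only the drawings, so begin there. The two molecules are `[CH:4]#[N+:9][S-:1]` and `FC(F)(F)[N:5]=[CH2:6]`. The one is a three-atom chain of C4, N9 and S1, with C4 triple-bonded to N9, a formal plus charge on N9 and a formal minus charge on S1. The other has C6 double-bonded to N5, and N5 carries the trifluoromethyl group. The chain offers its two ends, C4 and S1, and its partner offers C6 and N5.

Those ends can pair in two ways. One pairing is `[CH:4]#[N+:9][S-:1].FC(F)(F)[N:5]=[CH2:6]>>FC(F)(F)[N:5]1[S:1][N:9]=[CH:4][CH2:6]1`, and there C4-C6 and S1-N5 form. The carbon to dipole carbon path: this way round is one of two ways in which these two partners could add; calculation alone does not settle which way such partners take in an experiment. The other pairing, the carbon to dipole sulfur path, is `[CH:4]#[N+:9][S-:1].FC(F)(F)[N:5]=[CH2:6]>>FC(F)(F)[N:5]1[CH:4]=[N:9][S:1][CH2:6]1`, and there C4-N5 and S1-C6 form. Each product is a ring of five atoms. In `FC(F)(F)[N:5]1[CH2:6][CH:4]=[N:9][S:1]1` the sulfur is bonded to two nitrogens, and in `FC(F)(F)[N:5]1[CH:4]=[N:9][S:1][CH2:6]1` it is bonded to a nitrogen and a carbon. On each path C6-N5 drops to a single bond, and C4-N9 drops from a triple to a double bond.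

The drawings stop there. They give no transition state and no height, and a sceptic has to ask for both. Before any bond is judged, the measure has to be fixed. Bond orders are Wiberg bond orders in the IAO basis, at B3LYP-D3(BJ)/def2-SVP.

Take the carbon to dipole carbon path. What does its saddle point look like? The optimised structure has 2.09 Å for C4-C6 and 2.71 Å for S1-N5 at the transition state of the carbon to dipole carbon path. How far have those two bonds travelled? C4-C6 has covered 36% of the way to its product bond order, and S1-N5 has covered 23% of the way to its product bond order.

The same questions go to the carbon to dipole sulfur path. Its saddle point has 2.15 Å for C4-N5 and 2.64 Å for S1-C6 at the transition state of the carbon to dipole sulfur path. And the progress of its bonds? C4-N5 has covered 24% of the way to its product bond order, and S1-C6 has covered 29% of the way to its product bond order. Does one of these two bonds run in front of the other? At the transition state of the carbon to dipole sulfur path, S1-C6 and C4-N5 are about equally far along. Where do the two saddle points stand along their paths? The transition state is early in both paths.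

Geometry gives no height, so the next thing to pin down is the energy scale. Energies are given in electronic energy at ωB97M-V/def2-TZVP//B3LYP-D3(BJ)/def2-SVP in the gas phase, unless something else is named, and a barrier is counted from the separated molecules. Both paths share that zero, and the question can now be put plainly: how high is each barrier? In the calculation, from the carbon to dipole carbon path to the carbon to dipole sulfur path the barrier in electronic energy above the separated molecules at ωB97M-V/def2-TZVP//B3LYP-D3(BJ)/def2-SVP in the gas phase goes down by 8.6 kcal/mol, from 11.1 kcal/mol to 2.5 kcal/mol. The carbon to dipole sulfur path is favoured over the carbon to dipole carbon path, of the paths computed.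

How far does that gap hang on the method? The geometry calculations carry energies of their own, and there the barrier in electronic energy above the separated molecules at B3LYP-D3(BJ)/def2-SVP in the gas phase on the carbon to dipole sulfur path, -1.0 kcal/mol, is lower than that on the carbon to dipole carbon path, 5.9 kcal/mol. One question remains, and it concerns the two rings. What do the products come to? The reaction energy in electronic energy between the separate, relaxed molecules of the two sides at ωB97M-V/def2-TZVP//B3LYP-D3(BJ)/def2-SVP in the gas phase on the carbon to dipole carbon path, -42.0 kcal/mol, is higher than that on the carbon to dipole sulfur path, -50.7 kcal/mol.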